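`CC(N)[NH:1][C:5](=O)O.C=[CH:3]C`

The bonds to deal with are these: C5-C3 and N1-H3 form, H3-C3 and N1-C5 break, in `CC(N)[NH:1][C:5](=O)O.C=[CH:3]C>>C=[C:3](C)[C:5](=O)O.CC(N)[NH2:1]`. A class here gathers steps in which the same bonds change; in this step a carbon-carbon bond forms, a hydrogen-nitrogen bond forms, a carbon-hydrogen bond breaks and a carbon-nitrogen bond breaks; its fellow members are steps that start from two molecules, from a public data set, recomputed here. In the steps of one class the same bonds change and the same ones share an atom; the members have at most 10 non-hydrogen atoms. The larger reactant is a carbamic acid. Its nitrogen N1 bears one hydrogen, the carbonyl carbon C5 and a two-carbon chain, and the inner carbon of that chain carries a methyl group, a free amino group and a hydrogen. C5 bears N1, a doubly bonded oxygen and a hydroxyl group. The smaller reactant is propene. Its C3 is the inner carbon of the double bond: it bears a methylene end through that double bond, a methyl group and the hydrogen H3. All the species are neutral as drawn, with no formal charge on any atom. Both bonds that break are single bonds in the drawing, and each new bond joins an atom of the acid to an atom of propene. At the saddle point the reacting atoms N1, C5, C3 and H3 form a ring of four atoms. The new carbon-carbon bond gives methacrylic acid, in which C3 now bears the carboxyl group in place of H3. The other product is a diamine: N1 now bears the former H3 in place of C5, and the inner carbon of the chain carries two amino groups.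

The geometries come from B3LYP-D3(BJ)/def2-SVP; the barriers, electronic energies in the gas phase, count from the separated molecules. At M06-2X/def2-TZVP this step's barrier is 81.3 kcal/mol, at ωB97M-V/def2-TZVP 80.9 kcal/mol: a move by -0.4 kcal/mol. The class's own record, 130 steps computed alike: a median move of 0.0 kcal/mol, eight of ten from -0.9 kcal/mol to +0.5 kcal/mol: this step lies inside that span. A small median move, 0.0 kcal/mol: the allowance is what to mind; for a next step computed alike expect the barrier at ωB97M-V/def2-TZVP within 0.9 kcal/mol of its barrier at M06-2X/def2-TZVP plus the class's median: the sum lay that near in eight of ten or more of the steps counted. This step's own barriers, 81.3 kcal/mol at M06-2X/def2-TZVP and 80.9 kcal/mol at ωB97M-V/def2-TZVP, differ by 0.4 kcal/mol; with the median added the sum reads 81.3 kcal/mol and misses by 0.4 kcal/mol: within the allowance. This step is itself among the 130 steps counted.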